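Question: for the step `N/[CH:3]=[C:2](/N)[CH:5](O)[C:9](=O)O>>N[CH:3]([C:9](=O)O)/[C:2](N)=[CH:5]\O`, how high is the barrier at each level of theory applied to one set of optimised structures, and by how much does each level differ from the one that gave the geometries?

Answer. Start from the drawn reactant `N/[CH:3]=[C:2](/N)[CH:5](O)[C:9](=O)O`. C3 and C2 are joined by a double bond, and each of them carries an amino group. C2 is also bonded to C5, a carbon that bears a hydroxyl group, one hydrogen and the carboxylic acid carbon C9. In the product `N[CH:3]([C:9](=O)O)/[C:2](N)=[CH:5]\O` the acid group stands on C3, next to the amino group already there. The hydroxyl group stays on C5, and the second amino group stays on C2.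

The bonds that change can be read off directly. C5-C9 breaks and C9-C3 forms, so the acid group moves from one end of the three-carbon chain C5, C2, C3 to the other end. C2-C3 drops to a single bond, and C5-C2 rises to a double bond. At the saddle point the reacting atoms C9, C5, C2 and C3 form a ring of four atoms. The saddle point and the minima on both sides were optimised at B3LYP-D3(BJ)/def2-SVP; each other level is a single point on those structures.

What is open is this. How high is the barrier for moving the acid group across the chain? What does each of the other levels give for it, and what for the energy difference between the two ends of the path?

A word on conventions: what follows is electronic energy at B3LYP-D3(BJ)/def2-SVP in the gas phase wherever nothing else is named, with each barrier counted from the minimum at the reactant end of the path. For the barrier, with the saddle point and the minima on both sides kept as optimised at B3LYP-D3(BJ)/def2-SVP, the barrier in electronic energy above the minimum at the reactant end of the path in the gas phase comes to 56.5 kcal/mol at B3LYP-D3(BJ)/def2-SVP, 57.3 kcal/mol at B3LYP/def2-SVP, 56.1 kcal/mol at M06-2X/def2-TZVP and 55.3 kcal/mol at ωB97M-V/def2-TZVP.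

The two ends of the path come next. The geometry's own level yields a reaction energy of 1.4 kcal/mol in electronic energy between the minima at the two ends of the path at B3LYP-D3(BJ)/def2-SVP in the gas phase. Leaving out the dispersion term, the computation has a reaction energy of 2.4 kcal/mol in electronic energy between the minima at the two ends of the path at B3LYP/def2-SVP//B3LYP-D3(BJ)/def2-SVP in the gas phase. The third level in the series returns a reaction energy of 1.5 kcal/mol in electronic energy between the minima at the two ends of the path at M06-2X/def2-TZVP//B3LYP-D3(BJ)/def2-SVP in the gas phase. The fourth comes with a reaction energy of 1.2 kcal/mol in electronic energy between the minima at the two ends of the path at ωB97M-V/def2-TZVP//B3LYP-D3(BJ)/def2-SVP in the gas phase.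

Now the shifts of the barrier against the geometry's own level, in the same order. In electronic energy in the gas phase, the change from B3LYP-D3(BJ)/def2-SVP to B3LYP/def2-SVP//B3LYP-D3(BJ)/def2-SVP moves the barrier, counted from the minimum at the reactant end of the path, by 0.8 kcal/mol, which counts as about the same. In electronic energy in the gas phase, the change from B3LYP-D3(BJ)/def2-SVP to M06-2X/def2-TZVP//B3LYP-D3(BJ)/def2-SVP moves the barrier, counted from the minimum at the reactant end of the path, by 0.4 kcal/mol, which counts as about the same. In electronic energy in the gas phase, the change from B3LYP-D3(BJ)/def2-SVP to ωB97M-V/def2-TZVP//B3LYP-D3(BJ)/def2-SVP lowers the barrier, counted from the minimum at the reactant end of the path, by 1.2 kcal/mol.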